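Note to self: one diene, one alkyne, two ways to join them. Start with the drawing. The diene is `F[C:3]([CH:5]=[CH2:8])=[CH2:7]`. Fluorine sits on C3, an inner carbon of the chain. C3 is double-bonded to the end methylene C7 and single-bonded to C5. C5 carries one hydrogen and is double-bonded to the other end methylene, C8. The alkyne is `C[C:4]#[C:9]C#N`: a methyl group on C4, a cyano group on C9, and the triple bond between them. Each partner has two different reacting ends, so two pairings exist.

The para path, as drawn: `F[C:3]([CH:5]=[CH2:8])=[CH2:7].C[C:4]#[C:9]C#N>>C[C:4]1=[C:9](C#N)[CH2:8][CH:5]=[C:3](F)[CH2:7]1`. Here C8-C9 forms and C7-C4 forms. In that six-membered ring C3 and C9 stand across from each other, with C5 and C8 on one side and C7 and C4 on the other. The meta path leads to `C[C:4]1=[C:9](C#N)[CH2:7][C:3](F)=[CH:5][CH2:8]1`. Here C8-C4 forms and C7-C9 forms. That ring has C7 alone between C3 and C9, which puts the fluorine and the cyano group one ring carbon apart.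

Some things are shared by the two drawings. On either path C5-C3 rises to a double bond. C8-C5 drops to a single bond, and C3-C7 drops to a single bond. C9-C4 ends as a double bond in the ring. Both products therefore keep the fluorine on a ring double bond and the cyano group on the other ring double bond. Only the pairing of the ends differs.

The forecaster reasoned that the choice would come down to matching the most nucleophilic diene end with the most electrophilic alkyne carbon. It reasoned that the cyano group would pull density through C9 and leave C4 as the electrophilic site. The forecaster argued that the methyl group on C4 would dampen this without reversing it. The forecaster thought that the lone pairs of fluorine would donate weakly into the diene and enrich C7 over C8. The forecaster judged that C7 meeting C4 would be the matched pairing, and that C7 meeting C9 would be the mismatched one. The forecaster expected that the para path would have the lower barrier.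

Energies enter here: unless something else is named, barriers are counted from the separated molecules and given in electronic energy, in the gas phase, at ωB97M-V/def2-TZVP//B3LYP-D3(BJ)/def2-SVP. The blind forecast that the para path would have the lower barrier does not hold: the barrier in electronic energy above the separated molecules at ωB97M-V/def2-TZVP//B3LYP-D3(BJ)/def2-SVP in the gas phase on the para path, 23.8 kcal/mol, and that on the meta path, 24.6 kcal/mol, are about the same.

Next, the transition states. On each path the reacting atoms form a ring of six atoms, and the thing to track is the pair of new bonds. Bond orders are Wiberg bond orders in the IAO basis, at B3LYP-D3(BJ)/def2-SVP. Take the para path: C8-C9 stands at 22% of its change in bond order at the para transition state, and C7-C4 stands at 35% of its change in bond order. For the pair, the two forming bonds have made 29% of their change in bond order on average, and the structure has a synchronicity of 0.79 at the para transition state.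

Over on the meta side, C8-C4 stands at 33% of its change in bond order at the meta transition state, and C7-C9 stands at 24% of its change in bond order. For this pair, the two forming bonds have made 28% of their change in bond order on average, and the structure has a synchronicity of 0.84 at the meta transition state.

Now the position along the paths: the transition state is early in both paths. Set side by side, the mean share of their change in bond order that the two forming bonds have made at the para transition state, 29%, and that at the meta transition state, 28%, are about the same.

At the product end of the two paths, the reaction energy in electronic energy between the separate, relaxed molecules of the two sides at ωB97M-V/def2-TZVP//B3LYP-D3(BJ)/def2-SVP in the gas phase on the para path, -64.1 kcal/mol, and that on the meta path, -63.9 kcal/mol, are about the same.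

Back to the two saddle points: the barrier in electronic energy above the separated molecules at ωB97M-V/def2-TZVP//B3LYP-D3(BJ)/def2-SVP in the gas phase of the meta path and that of the para path lie 0.8 kcal/mol apart, which counts as about the same. The para path and the meta path lie too close to name a winner.

One further pair of barriers: the barrier in electronic energy above the separated molecules at B3LYP-D3(BJ)/def2-SVP in the gas phase on the para path, 18.5 kcal/mol, and that on the meta path, 19.4 kcal/mol, are about the same.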